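`CC(C)[C:9]#[N+:2][O-:3].CC[C:8]#[C:6]C>>CC[c:8]1[o:3][n:2][c:9](C(C)C)[c:6]1C`

`CC(C)[C:9]#[N+:2][O-:3].C[C:6]#[C:8]Br>>CC(C)[c:9]1[n:2][o:3][c:8](Br)[c:6]1C`

Taken from left to right as drawn, each of the two reactions is a 1,3-dipolar cycloaddition of a nitrile oxide to an alkyne.

One swap between the two: the ethyl group on C8 in the ethyl member is a bromine atom in the bromo member. Left-hand side, both reactions: two separate molecules. The nitrile oxide is shared by both members, with an isopropyl group on C9, a triple bond between C9 and N2, and O3 on N2, drawn with a plus on N2 and a minus on O3. The other molecule is the alkyne: C6 triple-bonded to C8, a methyl group on C6, and the swapped group on C8. Right-hand side: one molecule, a five-membered ring running O3, N2, C9, C6, C8 and back to O3. The new bonds are C9-C6 and O3-C8, and these two close the ring. Gone are the two triple bonds: C9-N2 and C6-C8 are ring bonds on the right. The formal charges on N2 and O3 are gone as well. Where the swapped group sits: directly on an atom whose bonds change, on both sides. On the left, C8 carries it at one end of the alkyne; on the right, C8 carries it as a ring carbon bonded to O3 and C6.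

The same structures, optimised at B3LYP-D3(BJ)/def2-SVP, are used for both kinds of energy, and the harmonic frequencies come from that level; lower means further towards the negative; at 1.0 kcal/mol or less apart, two reaction energies are too close to call; one definition serves both members: right-hand side less left-hand side, taken between the separate, relaxed molecules of the two sides; only the kind of energy changes; level and medium stay B3LYP-D3(BJ)/def2-SVP and the gas phase; free energy is meant at 298.15 K, with each molecule as an ideal gas at 1 atm; a product that is one molecule has less free motion than the two reactants had, and only the free energy counts that loss of entropy.

For the reaction energy in electronic energy the calculation returns -79.6 kcal/mol for the ethyl member and -81.5 kcal/mol for the bromo member: the bromo member is lower in reaction energy by 1.9 kcal/mol.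

In free energy the reaction energy of the ethyl member is -59.5 kcal/mol and that of the bromo member -64.6 kcal/mol: a difference of 5.1 kcal/mol, and the bromo member lies lower.

Run the bromo member's reaction forwards and the ethyl member's backwards, on paper: the energy of that exchange is the bromo member's reaction energy less the ethyl member's.

Between electronic energy and free energy the shifts in reaction energy are +20.1 kcal/mol for the ethyl member, +16.9 kcal/mol for the bromo member; the difference was -1.9 kcal/mol and becomes -5.1 kcal/mol: a change of 3.2 kcal/mol.

From 172 reactions of this class 245 pairs were formed and counted: signs aside, the median is 17.8 kcal/mol for a reaction energy's shift and 0.7 kcal/mol for a difference's change, and 1.3 kcal/mol bounds the change in eight pairs out of ten; 156 pairs can be ranked in electronic energy, and in free energy the ranking is unchanged in 143, reversed in none and lost, as too close, in 13; this pair was itself counted for the class.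

On a further pair from this class, take the difference as it stands in electronic energy and use that value in free energy: eight pairs out of ten stay within 1.3 kcal/mol; of the 156 ranked pairs the ranking survives in 143; one reaction energy alone shifts by 17.8 kcal/mol in the median, at least double the 0.7 kcal/mol of a difference; agreement between the two settings is counted; the accuracy of the harmonic treatment is a separate matter.

Carried over unchanged, this pair's difference would be off by 3.2 kcal/mol, outside the 1.3 kcal/mol allowed; the ranking is the same both times: the bromo member lies lower in electronic energy and in free energy.

How often such an estimate holds was counted on some computed cases of the class; for further cases it may hold less often.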